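`C/[N:4]=[N+:8](\C)[N-:3]c1cccc(Cl)c1.Cl[C:5]#[CH:9]>>C[N:4]1[N:8](C)[N:3](c2cccc(Cl)c2)[CH:9]=[C:5]1Cl`

`C/[N:4]=[N+:8](\C)[N-:3]C(=O)C(F)(F)F.Cl[C:5]#[CH:9]>>C[N:4]1[N:8](C)[N:3](C(=O)C(F)(F)F)[CH:9]=[C:5]1Cl`

Each of the two reactions drawn here, read from left to right, is a 1,3-dipolar cycloaddition of an azimine to an alkyne.

The single change between the two structures is the group on N3: a benzene ring bearing chlorine in the 3-chlorophenyl member, an acyl group in the trifluoroacetyl member. In the 3-chlorophenyl member a ring carbon is bonded to N3, and the chlorine of that ring stands meta to this carbon. In the trifluoroacetyl member N3 is bonded to a carbonyl carbon that also carries a trifluoromethyl group. The rest of the drawing is common to both members. The azimine is a chain of three nitrogen atoms, N4, N8 and N3. N4 bears a methyl group and is double-bonded to N8; N8 bears the second methyl group and a formal positive charge; N3 is singly bonded to N8 and bears a formal negative charge. The alkyne is a triple bond between C5, which bears chlorine, and C9, which bears hydrogen. In both reactions two bonds form: N4-C5 and N3-C9. The changed group sits directly on N3, one of the two nitrogen atoms that take a new bond. As drawn, no bond breaks; C5-C9 drops to a double bond and N4-N8 drops to a single bond. Each product is a ring of five atoms, N4, N8, N3, C9 and C5, with no formal charge on any of them. Chlorine remains on C5, hydrogen on C9, the methyl groups on N4 and N8, and the changed group on N3.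

Either member's barrier starts from the separated molecules; a gap is called only where it is larger than 1.0 kcal/mol; the kind of energy and the medium stay the same throughout: electronic energy, in the gas phase; one set of geometries, from B3LYP-D3(BJ)/def2-SVP, serves both levels.

For the 3-chlorophenyl member the barrier at B3LYP-D3(BJ)/def2-SVP is 11.5 kcal/mol, for the trifluoroacetyl member it is 6.3 kcal/mol; the gap is 5.2 kcal/mol, and the lower barrier is the trifluoroacetyl member's.

The 3-chlorophenyl member comes to a barrier of 15.3 kcal/mol at ωB97M-V/def2-TZVP, the trifluoroacetyl member to one of 12.5 kcal/mol; the trifluoroacetyl member's is the lower by 2.8 kcal/mol.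

Between B3LYP-D3(BJ)/def2-SVP and ωB97M-V/def2-TZVP the two barriers move by +3.8 kcal/mol (the 3-chlorophenyl member) and +6.2 kcal/mol (the trifluoroacetyl member); with its sign, as the trifluoroacetyl member's barrier less the 3-chlorophenyl member's, the gap reads -5.2 kcal/mol and then -2.8 kcal/mol: a move of 2.4 kcal/mol.

Over 354 counted pairs, made of 297 reactions of this class, barriers move by 6.0 kcal/mol in the median, gaps by 0.5 kcal/mol, each taken without its sign; in eight of ten pairs the gap moves by 1.6 kcal/mol at most; 213 of the pairs have a gap that is called at B3LYP-D3(BJ)/def2-SVP: at ωB97M-V/def2-TZVP the order is kept in 187 of these, turned round in 1 and too close to call in 25; the class's count takes in this pair too.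

If a further pair of this class is in question, the gap at B3LYP-D3(BJ)/def2-SVP carries over to ωB97M-V/def2-TZVP as it is, within 1.6 kcal/mol in eight cases of ten; the barriers themselves move at least twice as far: 6.0 kcal/mol in the median against 0.5 kcal/mol; the 1.6 kcal/mol comes from the spread of the gaps' moves and says nothing of the error of either level.

Here the gap moves by 2.4 kcal/mol, which is beyond the allowance of 1.6 kcal/mol; the order of the two holds, with the trifluoroacetyl member the lower at B3LYP-D3(BJ)/def2-SVP as at ωB97M-V/def2-TZVP.

How often such an estimate holds was counted on some computed cases of the class; for further cases it may hold less often.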